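Read the groups off the drawing with me: `C/[N:5]=[N+:8](\C)[N-:7]C(=O)C(F)(F)F.C/[CH:4]=[CH:1]/CC#N>>C[N:5]1[N:8](C)[N:7](C(=O)C(F)(F)F)[C@@H:4](C)[C@@H:1]1CC#N`. As drawn, from left to right, this step is a 1,3-dipolar cycloaddition of an azimine to an alkene. What sits at the reacting atoms? Start with `C/[N:5]=[N+:8](\C)[N-:7]C(=O)C(F)(F)F`, a chain of three nitrogens. N5, at one end, carries a methyl group. N7, at the other end, carries a trifluoroacetyl group and the formal negative charge. Between them stands N8, with a methyl group of its own and the formal positive charge, and N5-N8 is drawn as a double bond. Now take the partner, `C/[CH:4]=[CH:1]/CC#N`. Its double bond is C1-C4, drawn trans. C4 carries a methyl group, and C1 carries a cyanomethyl group. What do you find on the product side? You find one molecule, `C[C@H:4]1[C@H:1](CC#N)[N:5](C)[N:8](C)[N:7]1C(=O)C(F)(F)F`. It holds a five-membered ring of three nitrogens and two carbons. Which bonds are new? Two bonds form: N5-C1 joins the methyl-bearing end of the chain to the carbon with the cyanomethyl group, and N7-C4 joins the acylated end to the carbon with the methyl group. And which bonds are gone? As drawn, none breaks outright. N5-N8 drops to a single bond, and C1-C4 drops to a single bond. What has become of the formal charges on N7 and N8? The product is drawn with none. C4 and C1 are both drawn as stereocentres in the product. Throughout this class two molecules become one; the geometries, the harmonic frequencies and the energies all come from one level, B3LYP-D3(BJ)/def2-SVP in the gas phase; for both reaction energies the reactant side's energy is taken off the product side's: a difference between the separate, relaxed molecules of the two sides; 298.15 K, every species an ideal gas at 1 atm. The correction of this step is +19.6 kcal/mol: its reaction energy is -45.8 kcal/mol in electronic energy and -26.2 kcal/mol in free energy. Two molecules end as one, so free motion has turned into vibration: the entropy term alone comes to +16.2 kcal/mol; the remaining +3.4 kcal/mol of the correction comes from zero-point energy and thermal enthalpy. Across all classes, over 22,021 computed steps in which two molecules become one (none larger than 28 non-hydrogen atoms), the median correction is +18.1 kcal/mol, four in five from +16.1 kcal/mol to +19.7 kcal/mol; a step of an unknown class can go by this: add 18.1 kcal/mol to its electronic reaction energy, give or take 2.0 kcal/mol. That count is mostly of cycloadditions, though, and a whole class of any kind can lie outside its margin, often at about 15 kcal/mol. Set apart as this class, 232 counted steps show a median correction of +19.0 kcal/mol, with +17.4 kcal/mol to +19.8 kcal/mol for four in five; this step lies inside that range. For a further step of the class: add 19.0 kcal/mol to its electronic reaction energy to obtain the one in free energy; margin 1.6 kcal/mol (how far that range reaches from its median); both margins are on the correction between the two kinds of energy, neither on the level's own error. On this step, by the count of molecules alone, -45.8 kcal/mol plus 18.1 kcal/mol gives -27.7 kcal/mol, 1.5 kcal/mol from the computed -26.2 kcal/mol: inside the count's margin of 2.0 kcal/mol. The class's rule, worked likewise: -45.8 kcal/mol plus 19.0 kcal/mol gives -26.8 kcal/mol, 0.6 kcal/mol from the computed -26.2 kcal/mol, inside the class's margin of 1.6 kcal/mol; the nearer estimate is the class's.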